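What exactly is "the barrier" of this step, when one saddle point can be quoted as so many numbers?

Let us look first at the groups on the reacting atoms in `Cl[C:6]1=[CH:3][CH:8]=[CH:4]C1.c1coc(C[CH:2]=[O:7])n1>>Cl[C@:6]12C[C@H:4]([CH:8]=[CH:3]1)[O:7][C@@H:2]2Cc1ncco1`. Chlorine sits on C6, a carbon of the five-membered ring, and a ring methylene links C6 to C4. In the other molecule, C2 bears O7 and a methylene group that carries an oxazole ring. Two bonds form, C6-C2 and C4-O7. C3-C8 rises to a double bond, and C3-C6, C4-C8 and C2-O7 drop to single bonds.

As drawn, from left to right, this step is a hetero-Diels-Alder reaction of a diene with a heterodienophile.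

In the calculation, the reacting atoms at the transition state form a ring of six atoms, and the arrangement is endo.

The forecaster reasoned that the carbonyl partner should react sluggishly, with a strong carbon-oxygen pi bond to sacrifice. It thought the chlorine on C6 would push the barrier up somewhat. It assumed the methylene spacer would keep the oxazole ring out of conjugation with the carbonyl. The forecaster thought the new bicyclic framework would temper the energy gained. The forecaster concluded that the barrier would stand noticeably above an all-carbon case, and that the reaction would be clearly downhill but less so than that case.

Before we compare anything, one convention: unless the sentence names something else, read every energy as electronic energy at ωB97M-V/def2-TZVP on geometries from B3LYP-D3(BJ)/def2-SVP in the gas phase and every barrier as measured from the separated molecules. The calculation gives a barrier that comes to 16.3 kcal/mol in electronic energy above the separated molecules at ωB97M-V/def2-TZVP//B3LYP-D3(BJ)/def2-SVP in the gas phase. The blind forecast of 25.0 kcal/mol for the barrier in electronic energy above the separated molecules at ωB97M-V/def2-TZVP//B3LYP-D3(BJ)/def2-SVP in the gas phase proved 8.7 kcal/mol too high.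

Now let us change the kind of energy, one term at a time. Zero-point energy is the vibrational energy that a molecule keeps even in its lowest state. With that term, the step shows a barrier that comes to 18.7 kcal/mol in electronic energy with zero-point energy above the separated molecules at ωB97M-V/def2-TZVP//B3LYP-D3(BJ)/def2-SVP in the gas phase. The enthalpy picture has a barrier that comes to 17.7 kcal/mol in enthalpy above the separated molecules at ωB97M-V/def2-TZVP//B3LYP-D3(BJ)/def2-SVP in the gas phase. Turning to free energy, we reach a barrier that comes to 33.1 kcal/mol in free energy (harmonic, 1 atm) above the separated molecules at ωB97M-V/def2-TZVP//B3LYP-D3(BJ)/def2-SVP in the gas phase. The treatment of the low modes gives a barrier that comes to 33.4 kcal/mol in free energy (low modes after Grimme, 1 atm) above the separated molecules at ωB97M-V/def2-TZVP//B3LYP-D3(BJ)/def2-SVP in the gas phase. The standard state comes next, and the harmonic treatment there gives a barrier that comes to 31.2 kcal/mol in free energy (harmonic, 1 M) above the separated molecules at ωB97M-V/def2-TZVP//B3LYP-D3(BJ)/def2-SVP in the gas phase. With the low modes treated on that same state, we arrive at a barrier that comes to 31.5 kcal/mol in free energy (low modes after Grimme, 1 M) above the separated molecules at ωB97M-V/def2-TZVP//B3LYP-D3(BJ)/def2-SVP in the gas phase.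

Now keep the geometries and change the level. On the geometries optimised at B3LYP-D3(BJ)/def2-SVP, the saddle point's and those of the minima on both sides, the barrier in electronic energy above the separated molecules in the gas phase comes to 12.0 kcal/mol at B3LYP-D3(BJ)/def2-SVP, 22.2 kcal/mol at B3LYP/6-31G(d), 17.0 kcal/mol at B3LYP-D3(BJ)/def2-TZVP, 17.3 kcal/mol at M06-2X/def2-TZVP and 16.3 kcal/mol at ωB97M-V/def2-TZVP. Each of the other levels can also be laid beside the geometry's own. First, set against B3LYP-D3(BJ)/def2-SVP, B3LYP/6-31G(d)//B3LYP-D3(BJ)/def2-SVP raises the barrier, counted from the separated molecules, by 10.2 kcal/mol; both barriers are in electronic energy in the gas phase. Next, set against B3LYP-D3(BJ)/def2-SVP, B3LYP-D3(BJ)/def2-TZVP//B3LYP-D3(BJ)/def2-SVP raises the barrier, counted from the separated molecules, by 5.0 kcal/mol; both barriers are in electronic energy in the gas phase. Finally, set against B3LYP-D3(BJ)/def2-SVP, M06-2X/def2-TZVP//B3LYP-D3(BJ)/def2-SVP raises the barrier, counted from the separated molecules, by 5.3 kcal/mol; both barriers are in electronic energy in the gas phase.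

That leaves the place where the step leads. The path closes with a -8.3 kcal/mol reaction energy in electronic energy between the minima at the two ends of the path at ωB97M-V/def2-TZVP//B3LYP-D3(BJ)/def2-SVP in the gas phase. The geometry's own level has a -3.2 kcal/mol reaction energy in electronic energy between the minima at the two ends of the path at B3LYP-D3(BJ)/def2-SVP in the gas phase. The step also carries a -15.0 kcal/mol reaction energy in electronic energy between the separate, relaxed molecules of the two sides at ωB97M-V/def2-TZVP//B3LYP-D3(BJ)/def2-SVP in the gas phase. The blind forecast of -17.0 kcal/mol for the reaction energy in electronic energy between the separate, relaxed molecules of the two sides at ωB97M-V/def2-TZVP//B3LYP-D3(BJ)/def2-SVP in the gas phase proved 2.0 kcal/mol too low, which counts as a hit.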